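Here is the molecule you asked about: `c12c(c(ncc2OC)-n2c[n:7][c:3](n2)[C:6]([N:4]2[CH2:2]CN(C[CH2:1]2)C)=[O:5])[nH]cc1C(=O)C(=O)N1CCN(CC1)C(=O)c1ccccc1`

Start at the benzene ring: its carbonyl sits on a piperazine, whose other nitrogen carries two adjacent carbonyls leading to the five-membered ring of a fused pair of rings. The six-membered ring of that pair holds a methoxy group and a triazole, and on triazole atom C3, beside N7, sits C6, which bears O5 and N4. N4 belongs to a second piperazine, with C1 and C2 as its neighbours and a methyl group on the far nitrogen. That brings us to your question: what does it cost to turn C6-N4? No bond forms or breaks: this is a turn around the bond from carbon to nitrogen in a tertiary amide. C2 and C1 trade places: C2 is on the side of O5 in the starting form, C1 in the final form. The drawing makes C2 and C1 equivalent: the two ends differ only in how the rest is folded. The coordinates and energies were produced by a neural network potential named OrbMol v2.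

A forecaster saw the drawing, the type of step and a note on the start, and no number. It took C6-N4 for an ordinary tertiary amide, with N4 nearly planar at the start and a short partial double bond, and reasoned that turning the axis would break the donation of the nitrogen lone pair into the carbonyl, a loss that would set most of the barrier. It judged that the electron-poor triazole, with no bulky group beside the acyl carbon, competed little for the carbonyl and made C6 hungrier for electrons, which put the barrier slightly above that of an ordinary aryl amide. It allowed a small opposing effect from piperazine carbons crowding the triazole in the planar start, and thought the ring could stay roughly coplanar with the carbonyl at the saddle, losing little conjugation there. With the gas phase offering nothing to stabilise the more polar planar form, it settled on a moderate barrier. It treated C1 and C2 as equivalent ring methylenes, so the end looked like the start with the ring flipped, and the two energies about level apart from remote folding. At the saddle it pictured N4 going pyramidal and the axis stretching toward a single bond.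

Now turn to the numbers. Counting starts at the first minimum, with gas-phase electronic energy. The answer to your question is a climb of 15.0 kcal/mol to the saddle point. The path started from one starting conformer. The guess for the barrier, 16.0 kcal/mol, turned out 1.0 kcal/mol too high. The step ends 1.7 kcal/mol below its start, which leaves 16.7 kcal/mol for the reverse step. For end minus start the forecast came to 0.2 kcal/mol, 1.9 kcal/mol too high.

Next comes the geometry, read along the axis first. C6-N4 moves from 1.35 Å in the starting form to 1.43 Å at the top of the barrier and to 1.35 Å in the final form. On the axis at the transition state the forecaster gave 1.44 Å, which is 0.01 Å too long. The angle sum at N4 goes from 360° in the starting form to about 335° at the top of the barrier and to 358° in the final form. C6-O5 is 1.20 Å at the top of the barrier, against 1.22 Å in the starting form and 1.22 Å in the final form. At the top of the barrier both groups on N4 lean toward O5, one on each face of the carbonyl plane. Only one of the two ways over the top was followed. The torsion angle O5-C6-N4-C1 reads 61° at the top of the barrier, against about 175° in the starting form and about 0° in the final form. In the starting form the dihedral angle O5-C6-N4-C2 is about -10°, at the top of the barrier -64°, in the final form about 160°. A turn about C3-C6 comes with the motion: the tilt about C3-C6, counted from flat, moves from about 70° through about 0° at the top of the barrier to about 35°. OrbMol v2 imitates ωB97M-V/def2-TZVPD.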